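Of the two reactants, the diazo compound `C[CH:1]=[N+:7]=[N-:5]` has a methyl group and one hydrogen on its carbon C1. That carbon is joined to the central nitrogen N7, and N5 stands at the end of the chain; N7 carries the formal positive charge and N5 the formal negative charge. The alkene `CC[C:4](C)=[CH2:8]` has a methyl group and an ethyl group on C4, and C8 is a methylene end with two hydrogens. C4 therefore bears no hydrogen of its own. The whole step reads `C[CH:1]=[N+:7]=[N-:5].CC[C:4](C)=[CH2:8]>>CC[C@@:4]1(C)[N:5]=[N:7][C@@H:1](C)[CH2:8]1`. The step drawn here, read from left to right, is a 1,3-dipolar cycloaddition of a diazo compound to an alkene.

Two bonds form in this step. C1-C8 joins the carbon of the diazo compound to the methylene end of the alkene, and N5-C4 joins the terminal nitrogen to the alkene carbon that bears the methyl and ethyl groups. C1-N7 drops to a single bond, and C8-C4 drops to a single bond. N7-N5 is drawn as a double bond on both sides of the arrow, and the formal charges on N7 and N5 are gone in the product `CC[C@@:4]1(C)[N:5]=[N:7][C@@H:1](C)[CH2:8]1`. No bond is drawn as breaking, and every atom of both reactants stays in the product.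

That product is a ring of five atoms, running from C4 through N5, N7, C1 and C8 and back to C4. The two nitrogens stand side by side in it, and the methylene carbon C8 stands between the two substituted ring carbons. C4 bears the methyl group, the ethyl group, N5 and C8. C1 bears the methyl group, one hydrogen, N7 and C8. Both are stereocentres, each with its configuration given in the drawn structure.

At the saddle point, the reacting atoms C1, N7, N5, C4 and C8 form a ring of five atoms. The calculation follows the path from that saddle point down to both ends. How far have C1-C8 and N5-C4 come at the saddle point, and where does this step stand among others of its class?

Energies are electronic, at B3LYP-D3(BJ)/def2-SVP in the gas phase, counted from the complex of the two partners; how far a bond has come means the share made of its change in Wiberg bond order between the path's two ends. The barrier comes to 16.4 kcal/mol, the reaction energy to -31.6 kcal/mol. The saddle point in numbers: C1-C8 2.25 Å (bond order 0.34) and N5-C4 2.32 Å (bond order 0.26). The 657 steps of its class, computed alike, have a median of 34% for how far the two forming bonds have come at the saddle point, and eight of ten lie between 27% and 39%; here it is 31% on the mean: this step lies inside that span. These steps split at their median reaction energy, -23.3 kcal/mol: the more downhill half has its saddle points at a median of 32%, the other half at 37%: in this class the bonds have come less far at the saddle points of the more downhill steps; this step is of the more downhill half. Three classes computed alike, in the order of their median reaction energies, each with that median and with the median of how far the bonds have come at its saddle points: 120 steps of the kind an epoxidation of an alkene by a peracid (the Prilezhaev reaction): -52.6 kcal/mol, 28%; this step's own class, 657 steps: -23.3 kcal/mol, 34%; 158 steps of the kind a loss of carbon monoxide from a furan-2,3-dione to an alpha-oxoketene: +18.8 kcal/mol, 69%. On a next step of this step's class allow for 7 points to either side of the class's median: eight of ten or more of its steps lie within that; less far the more downhill that next step is. This step's reaction energy is better taken from ωB97M-V/def2-TZVP, which on the same geometries gives -39.5 kcal/mol. At ωB97M-V/def2-TZVP the median reaction energy for this step's class would be about -31 kcal/mol in place of -23.3 kcal/mol.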